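Let us read what we have on the board: `Br[C:3]([CH:5]=[CH2:1])=[CH2:6].C/[N:8]=[CH:7]/c1ccncc1>>C[N:8]1[CH2:1][CH:5]=[C:3](Br)[CH2:6][C@H:7]1c1ccncc1`. Bromine sits on C3, which is bonded to the methylene end C6 and to C5, and C5 carries the second methylene end, C1. On the other partner, a methyl group sits on N8 and a pyridine ring sits on C7. C6-C7 and C1-N8 are the new bonds, and the product ring has six atoms. C3-C5 rises to a double bond, while C6-C3, C5-C1 and C7-N8 each drop to a single bond.

The step drawn here, read from left to right, is a hetero-Diels-Alder reaction of a diene with a heterodienophile.

From the structures alone, how hard should this be? The forecaster reasoned that the imine should be a poor partner because the nitrogen lone pair and the methyl group would make the carbon-nitrogen double bond relatively electron rich. The forecaster thought the pyridine ring would withdraw only mildly. The diene should be short of electrons too, since the bromine would withdraw inductively. The forecaster concluded that these features should raise the barrier. For the overall energy, the forecaster reasoned that trading two pi bonds for two single bonds should release a lot of energy. It thought that a carbon-nitrogen single bond in place of a double bond would give some of that back. The step should then be moderately exothermic.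

Now we need an energy, and we fix our terms: what follows is electronic energy at ωB97M-V/def2-TZVP on geometries from B3LYP-D3(BJ)/def2-SVP in the gas phase, with each barrier counted from the separated molecules, wherever nothing else is named. The saddle point is exo, and its reacting atoms form a ring of six atoms. For this saddle point the calculation finds a barrier that comes to 20.5 kcal/mol in electronic energy above the separated molecules at ωB97M-V/def2-TZVP//B3LYP-D3(BJ)/def2-SVP in the gas phase. The blind forecast of 28.0 kcal/mol for the barrier in electronic energy above the separated molecules at ωB97M-V/def2-TZVP//B3LYP-D3(BJ)/def2-SVP in the gas phase was 7.5 kcal/mol too high.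

Let us walk through the kinds of energy for this same saddle point. We begin with a barrier that comes to 22.4 kcal/mol in electronic energy with zero-point energy above the separated molecules at ωB97M-V/def2-TZVP//B3LYP-D3(BJ)/def2-SVP in the gas phase. Next stands a barrier that comes to 21.7 kcal/mol in enthalpy above the separated molecules at ωB97M-V/def2-TZVP//B3LYP-D3(BJ)/def2-SVP in the gas phase. The walk continues to a barrier that comes to 35.9 kcal/mol in free energy (harmonic, 1 atm) above the separated molecules at ωB97M-V/def2-TZVP//B3LYP-D3(BJ)/def2-SVP in the gas phase. A second treatment of the low modes brings a barrier that comes to 36.8 kcal/mol in free energy (low modes after Grimme, 1 atm) above the separated molecules at ωB97M-V/def2-TZVP//B3LYP-D3(BJ)/def2-SVP in the gas phase.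

The standard state of a free energy for dissolved species is the fixed concentration to which each species is referred. On that footing we write down a barrier that comes to 34.0 kcal/mol in free energy (harmonic, 1 M) above the separated molecules at ωB97M-V/def2-TZVP//B3LYP-D3(BJ)/def2-SVP in the gas phase. Its companion is a barrier that comes to 34.9 kcal/mol in free energy (low modes after Grimme, 1 M) above the separated molecules at ωB97M-V/def2-TZVP//B3LYP-D3(BJ)/def2-SVP in the gas phase.

Where does the count begin? The two partners also form a complex, and from that minimum we have a barrier that comes to 24.4 kcal/mol in electronic energy above the complex of the two partners at ωB97M-V/def2-TZVP//B3LYP-D3(BJ)/def2-SVP in the gas phase. The same zero carries a barrier that comes to 28.9 kcal/mol in free energy (harmonic, 1 M) above the complex of the two partners at ωB97M-V/def2-TZVP//B3LYP-D3(BJ)/def2-SVP in the gas phase. Counted from the complex of the two partners the barrier in electronic energy at B3LYP-D3(BJ)/def2-SVP in the gas phase is 5.1 kcal/mol higher than counted from the separated molecules. Keep basis-set superposition in mind: with a double-zeta basis, partners that sit close use each other's basis functions, so the complex and the saddle point both come out a few kcal/mol too low relative to the separated molecules.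

Where does the step lead? The path ends with a reaction energy of -29.0 kcal/mol in electronic energy between the minima at the two ends of the path at ωB97M-V/def2-TZVP//B3LYP-D3(BJ)/def2-SVP in the gas phase. A second level gives a reaction energy of -27.0 kcal/mol in electronic energy between the minima at the two ends of the path at B3LYP-D3(BJ)/def2-SVP in the gas phase. The relaxed molecules show a reaction energy of -33.2 kcal/mol in electronic energy between the separate, relaxed molecules of the two sides at ωB97M-V/def2-TZVP//B3LYP-D3(BJ)/def2-SVP in the gas phase. The blind forecast of -33.0 kcal/mol for the reaction energy in electronic energy between the separate, relaxed molecules of the two sides at ωB97M-V/def2-TZVP//B3LYP-D3(BJ)/def2-SVP in the gas phase was 0.2 kcal/mol too high, which counts as a hit.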